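Notes to self on one step: `O=C1CC[N+:4](=[CH2:2])[N-:3]1.C/[N:6]=[CH:5]/CCC#N>>C[N:6]1[N:3]2C(=O)CC[N:4]2[CH2:2][C@H:5]1CCC#N`.

Groups first. Partner A is `[CH2:2]=[N+:4]1CCC(=O)[N-:3]1`, which bears C2, N3 and N4, and partner B is `C/[N:6]=[CH:5]/CCC#N`, which bears C5 and N6. Partner A is built on a five-membered ring. In that ring N3 and N4 are bonded to each other, N3 carries the ring carbonyl and the formal minus charge, and N4 carries the formal plus charge and the exocyclic methylene C2. In partner B, N6 carries a methyl group, while C5 carries one hydrogen and a chain of two methylenes that ends in the cyano group.

As drawn, from left to right, this step is a 1,3-dipolar cycloaddition of an azomethine imine to an imine. This way round is one of two ways in which these two partners could add; calculation alone does not settle which way such partners take in an experiment.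

Two bonds form: C2-C5 and N3-N6. The C2-N4 double bond drops to a single bond, and the C5-N6 double bond drops to a single bond. The product as drawn holds two fused five-membered rings. Open questions: do C2-C5 and N3-N6 form in the same step, or is there an intermediate on the way? Which of them has come further at the saddle point? Which partner gives electrons? How high is the climb?

The path has a single stage, and the saddle point is central. The shape of this transition state is endo. The optimised structure has C2-C5 at 1.88 Å and N3-N6 at 2.35 Å at the transition state. In the product these bonds are C2-C5 at 1.55 Å at the product end of the path and N3-N6 at 1.41 Å.

Now the electronic picture. Charges are IAO charges and bond orders are Wiberg bond orders in the IAO basis, at B3LYP-D3(BJ)/def2-SVP. The new bonds show C2-C5 with a bond order of 0.57 at the transition state and N3-N6 with a bond order of 0.27. The two old double bonds show C2-N4 with a bond order of 1.24 and C5-N6 with a bond order of 1.41. C2-C5 has covered 58% of the way to its product bond order, and N3-N6 has covered 28% of the way to its product bond order. Along the path N3-N6 lags behind C2-C5, and the saddle point carries a synchronicity of 0.65 at the transition state.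

On the electrons: partner A has given up 0.12 e of charge at the transition state, and partner B has taken up 0.12 e of charge at the transition state. For the frontier orbitals, the gap from the HOMO of partner B to the LUMO of partner A at B3LYP-D3(BJ)/def2-SVP, 5.5 eV, is smaller than the gap from the HOMO of partner A to the LUMO of partner B at B3LYP-D3(BJ)/def2-SVP, 5.9 eV.

Next, the height. The setting, unless another is named: free energy (harmonic, 1 M), ωB97X-D/def2-TZVP//B3LYP-D3(BJ)/def2-SVP, the gas phase, with a barrier measured from the complex of the two partners. The calculation gives a barrier of 38.3 kcal/mol above the complex of the two partners, in free energy (harmonic, 1 M) at ωB97X-D/def2-TZVP//B3LYP-D3(BJ)/def2-SVP in the gas phase.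

Where does the step end? The path closes with a reaction energy of 5.5 kcal/mol between the minima at the two ends of the path, in free energy (harmonic, 1 M) at ωB97X-D/def2-TZVP//B3LYP-D3(BJ)/def2-SVP in the gas phase.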